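`O=c1o[cH:5][cH:1][cH:7][c:6]1Cl.c1coc([C:4]#[CH:3])n1`

A chlorine atom sits on C6 of the pyrone `O=c1o[cH:5][cH:1][cH:7][c:6]1Cl`, and C6 is also bonded to the ring's carbonyl carbon; C5, at the other end of the reacting stretch, carries one hydrogen and is bonded to the ring oxygen. The alkyne `c1coc([C:4]#[CH:3])n1` has a hydrogen on C3 and an oxazole ring on C4, joined through the oxazole carbon that lies between the ring oxygen and the ring nitrogen. The reaction as drawn is `O=c1o[cH:5][cH:1][cH:7][c:6]1Cl.c1coc([C:4]#[CH:3])n1>>O=C1O[C@H:5]2[CH:1]=[CH:7][C@:6]1(Cl)[C:4](c1ncco1)=[CH:3]2`. The step drawn here, read from left to right, is a Diels-Alder reaction of a 2-pyrone with an alkyne.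

Read around the pyrone, the ring runs from the carbonyl carbon through the ring oxygen to C5, C1, C7 and C6, and back to the carbonyl carbon, six atoms in all. C1 and C7 each carry one hydrogen and no other group. The four carbons C6, C7, C1 and C5 make up the diene stretch, with C6 and C5 as its ends; C4 and C3 are the two carbons of the triple bond. Two bonds form: C6-C4 joins the chlorine-bearing carbon to the oxazole-bearing alkyne carbon, and C5-C3 joins the carbon next to the ring oxygen to the alkyne carbon that bears hydrogen. As drawn, no bond breaks in this step. The other changes lie in the drawn carbon skeleton. C7-C1 rises to a double bond. C6-C7 drops to a single bond, and C1-C5 drops to a single bond. C4-C3 goes from a triple bond to a double bond.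

The product `O=C1O[C@H:5]2[CH:1]=[CH:7][C@:6]1(Cl)[C:4](c1ncco1)=[CH:3]2` is a bicyclic lactone. C5 and C6 are its bridgeheads, and three two-atom bridges link them: the ring oxygen with the carbonyl carbon, C1 with C7, and C3 with C4. C6 now holds four neighbours: the chlorine, the carbonyl carbon, C7 and C4. C5 holds the ring oxygen, C1, C3 and its hydrogen. The oxazole ring stays on C4, which is now part of a carbon-carbon double bond, and C3 keeps its hydrogen. The carbonyl group and the ring oxygen remain in the product as drawn, and the chlorine stays on C6.

Energies are electronic, at B3LYP-D3(BJ)/def2-SVP in the gas phase, counted from the complex of the two partners; how far a bond has come means the share made of its change in Wiberg bond order between the path's two ends. The barrier comes to 23.7 kcal/mol, the reaction energy to -26.9 kcal/mol. The saddle point has C6-C4 at 2.71 Å (bond order 0.15) and C5-C3 at 1.95 Å (bond order 0.48). 32%: so far, on the mean, the two forming bonds have come at the saddle point; over 375 steps of the class, computed alike, the median is 33%, and the middle eight tenths run from 31% to 34%: this step lies at the lower edge of that span, within a point of its end. Up to a reaction energy of -32.2 kcal/mol, their median, these steps make up the more downhill half, with saddle points at a median of 32%; the other half at 34%: in this class the bonds have come less far at the saddle points of the more downhill steps; this step is of the less downhill half. Three classes, computed alike and ordered by their median reaction energies, each with that median and, behind it, the median of how far the bonds have come at its saddle points: a 1,3-dipolar cycloaddition of a nitrile oxide to an alkyne, 158 steps: -76.0 kcal/mol, 18%; this step's class, 375 steps: -32.2 kcal/mol, 33%; an electrocyclic ring opening of a cyclobutenone to a vinylketene, 709 steps: -1.0 kcal/mol, 59%. In this step's class the bonds have come within 2 points of the class's median in eight of ten or more of the steps: so much to allow for on a next step of the class; less far the more downhill that next step is.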